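Question: in the step `c1coc([C@@H:5]([CH3:8])[O:3][CH:7]=[O:9])c1>>c1coc([CH:5]=[CH2:8])c1.[O:3]=[CH:7][OH:9]`, what is each molecule on the two sides, and which bonds, between which atoms, are new or gone?

The ring of atoms in which the bonds change has six members at the transition state: C5, C8, H8, O9, C7 and O3. The step drawn here, read from left to right, is an ester pyrolysis (syn elimination of an acid from a carboxylic or carbonic ester).

On the left stands one molecule, `[CH3:8][C@@H:5]([O:3][CH:7]=[O:9])c1ccco1`, a formate ester. Its alkyl carbon C5 is a stereocentre as drawn and carries a furan ring, attached at the ring carbon next to the ring oxygen. C8 is a methyl carbon, and C7 is the formyl carbon, with a single hydrogen as its one substituent beyond the two oxygens. On the right stand two molecules: `[CH2:8]=[CH:5]c1ccco1`, a furan with a vinyl group at that same ring carbon, and `O=CO`, formic acid. C5 is no stereocentre in the vinyl group, and C8 is its methylene end.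

Two bonds are gone: H8-C8 breaks and C5-O3 breaks. One bond is new: H8-O9 forms, and O9, the carbonyl oxygen of the ester, becomes the hydroxyl oxygen of the acid. C8-C5 rises to a double bond. O3-C7 rises to a double bond, with O3 as the carbonyl oxygen of the acid, and C7-O9 drops to a single bond.

The geometries, the harmonic frequencies and the energies all come from one level, B3LYP-D3(BJ)/def2-SVP in the gas phase; for both reaction energies the reactant side's energy is taken off the product side's: a difference between the separate, relaxed molecules of the two sides; the class is one in which one molecule becomes two. The electronic reaction energy of this step, 17.2 kcal/mol, becomes 14.6 kcal/mol with zero-point energy: the correction amounts to -2.6 kcal/mol. The correction is a change in zero-point energy, the energy that every vibration keeps even at absolute zero: two molecules made from one have fewer vibrations together than the one had. Over all 8,144 computed steps in which one molecule becomes two, whatever their class, none larger than 24 non-hydrogen atoms, the corrections centre on a median of -3.8 kcal/mol, with four in five between -5.0 kcal/mol and -2.4 kcal/mol; where no class is known, take 3.8 kcal/mol off the electronic reaction energy and keep a margin of 1.4 kcal/mol. For the 226 steps counted in this class alone the correction has a median of -3.0 kcal/mol and spans -3.5 kcal/mol to -2.4 kcal/mol in four cases of five; this step lies inside that range. With the class known, take 3.0 kcal/mol off a further step's electronic reaction energy to get the one with zero-point energy, with a margin of 0.6 kcal/mol, as far as that range reaches from the median; both margins are on the correction between the two kinds of energy, neither on the level's own error. The coarser rule, worked on this step, gives 13.4 kcal/mol where the calculation has 14.6 kcal/mol: 1.2 kcal/mol apart, inside the coarser rule's margin of 1.4 kcal/mol. The class's rule yields 17.2 kcal/mol less 3.0 kcal/mol, that is 14.2 kcal/mol, and leaves 0.4 kcal/mol to the computed 14.6 kcal/mol: inside the class's margin of 0.6 kcal/mol; here the class's rule comes nearer.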